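The bonds to be made and broken are read off the reaction `C[N:5]([SiH3:9])[C:2](c1c(F)c(F)c(F)c(F)c1F)=[O:7]>>C/[N:5]=[C:2](\c1c(F)c(F)c(F)c(F)c1F)[O:7][SiH3:9]`: Si9-O7 forms and Si9-N5 breaks. As drawn, from left to right, this step is a 1,3-shift of a silyl group from nitrogen to oxygen. On the left stands a tertiary amide. Its nitrogen, N5, carries three groups: a methyl group, the silyl group with Si9, and the carbonyl carbon C2. C2 is double-bonded to O7 and also bears a pentafluorophenyl group. That group is a six-membered carbon ring with one carbon joined to the rest of the molecule and a fluorine atom on each of the other five. Si9 carries three hydrogen atoms, and in the reactant its fourth neighbour is N5. O7 has C2 as its one neighbour there. On the right stands a silyl imidate, built from the same atoms in a new connection. O7 now links C2 to Si9, and N5 is bonded to C2 and the methyl group alone. N5-C2 rises to a double bond. C2-O7 drops to a single bond. The three atoms N5, C2 and O7 form the chain along which the silyl group passes, with Si9 on one end of that chain in the reactant and on the other end in the product. Outside this chain, each reacting atom keeps what it has: the methyl group stays on N5, the pentafluorophenyl group stays on C2, and the three hydrogen atoms stay on Si9. Across the double bond of the drawn product, the methyl group on N5 and the ring on C2 lie on the same side, with O7 on the opposite side from the methyl group. Neither structure carries a formal charge. Counted from the minimum at the reactant end of the path, the energies are electronic, at B3LYP-D3(BJ)/def2-SVP in the gas phase; how far a bond has come is measured by the share made of its change in Wiberg bond order from end to end of the path. This step's barrier is 14.9 kcal/mol and its reaction energy +4.7 kcal/mol. The saddle point has Si9-O7 at 1.94 Å (bond order 0.44) and Si9-N5 at 2.03 Å (bond order 0.46). On the mean the two forming and breaking bonds have come 52% of their way at the saddle point; the 120 steps of its class computed alike show a median of 51%, eight of ten between 48% and 55%: this step lies inside that span. Up to a reaction energy of +4.6 kcal/mol, their median, these steps make up the less uphill half, with saddle points at a median of 49%; the other half at 52%: 3 points apart, the less uphill half the less far along, but step by step the tie is weak (a correlation of +0.49 between reaction energy and progress; under +0.50): in this class the two halves do not part clearly; this step is of the more uphill half. The 159 classes computed alike, cut in three by their median reaction energies: in the most downhill third (-108.0 kcal/mol to -34.6 kcal/mol) the classes' saddle points lie at a median of 26%, in the middle third at 39%, in the third at the uphill end (-9.5 kcal/mol to +38.3 kcal/mol) at 51%; this step's class, at +4.6 kcal/mol, is of the last third; for related steps textbooks know this direction, the more downhill the earlier the saddle point, as the Hammond postulate. On a next step of this step's class allow for 4 points to either side of the class's median: eight of ten or more of its steps lie within that.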